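Start with the one thing that needs no calculation: the drawn structures. `F[C:2]([CH:8]=[CH2:9])=[CH2:4].C/[N:5]=[CH:6]/c1ccncc1>>C[N:5]1[CH2:4][C:2](F)=[CH:8][CH2:9][C@H:6]1c1ccncc1` On the diene, C2 bears the fluorine and is bonded to the methylene end C4 and to C8; C8 is in turn bonded to the other methylene end, C9. On the partner, N5 carries a methyl group, and C6 carries a hydrogen and a pyridine ring. As drawn, from left to right, this step is a hetero-Diels-Alder reaction of a diene with a heterodienophile.

Which bonds have to change? C9-C6 and C4-N5 form. C8-C2 rises to a double bond, while C2-C4, C9-C8 and C6-N5 each drop to a single bond. The product is a six-membered ring of N5, C4, C2, C8, C9 and C6, with the fluorine on C2 and the pyridine ring on C6.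

A sceptic now asks where these structures come from. The saddle point and the minima on both sides were optimised at B3LYP-D3(BJ)/def2-SVP, in gas phase, and every other level here is a single point on those structures. At the saddle point the reacting atoms form a ring of six atoms, and the calculation assigns it the shape exo.

How high is the barrier, how far do the two sides lie apart, and how much of each number belongs to the level? Unless something else is named, barriers are counted from the separated molecules and given in electronic energy, in the gas phase, at B3LYP-D3(BJ)/def2-SVP. The geometry's own level yields a barrier that comes to 16.9 kcal/mol in electronic energy above the separated molecules at B3LYP-D3(BJ)/def2-SVP in the gas phase. For the two sides, it places a -30.3 kcal/mol reaction energy in electronic energy between the separate, relaxed molecules of the two sides at B3LYP-D3(BJ)/def2-SVP in the gas phase.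

What happens if only the basis set is exchanged? That step brings a barrier that comes to 17.2 kcal/mol in electronic energy above the separated molecules at B3LYP-D3(BJ)/6-31G(d)//B3LYP-D3(BJ)/def2-SVP in the gas phase. Between the two sides, the calculation then has a -29.3 kcal/mol reaction energy in electronic energy between the separate, relaxed molecules of the two sides at B3LYP-D3(BJ)/6-31G(d)//B3LYP-D3(BJ)/def2-SVP in the gas phase. Against the starting value, from B3LYP-D3(BJ)/def2-SVP to B3LYP-D3(BJ)/6-31G(d)//B3LYP-D3(BJ)/def2-SVP the barrier, counted from the separated molecules, moves by 0.3 kcal/mol: the two values count as about the same; both barriers are in electronic energy in the gas phase.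

Three levels remain, each with another functional and another basis set than the geometry's own. What does the first of them report? It comes with a barrier that comes to 17.9 kcal/mol in electronic energy above the separated molecules at PBE0-D3(BJ)/def2-TZVP//B3LYP-D3(BJ)/def2-SVP in the gas phase. Its counterpart for the two sides is a -34.5 kcal/mol reaction energy in electronic energy between the separate, relaxed molecules of the two sides at PBE0-D3(BJ)/def2-TZVP//B3LYP-D3(BJ)/def2-SVP in the gas phase.

And the next? The calculation there arrives at a barrier that comes to 21.2 kcal/mol in electronic energy above the separated molecules at M06-2X/6-311+G(d,p)//B3LYP-D3(BJ)/def2-SVP in the gas phase. The two sides stand at a -32.5 kcal/mol reaction energy in electronic energy between the separate, relaxed molecules of the two sides at M06-2X/6-311+G(d,p)//B3LYP-D3(BJ)/def2-SVP in the gas phase. Measured against the starting value, from B3LYP-D3(BJ)/def2-SVP to M06-2X/6-311+G(d,p)//B3LYP-D3(BJ)/def2-SVP the barrier, counted from the separated molecules, rises by 4.3 kcal/mol; both barriers are in electronic energy in the gas phase.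

One level is left to check. It brings a barrier that comes to 24.8 kcal/mol in electronic energy above the separated molecules at ωB97M-V/def2-TZVP//B3LYP-D3(BJ)/def2-SVP in the gas phase. For the two sides, there is a -32.0 kcal/mol reaction energy in electronic energy between the separate, relaxed molecules of the two sides at ωB97M-V/def2-TZVP//B3LYP-D3(BJ)/def2-SVP in the gas phase. Set against the starting value, from B3LYP-D3(BJ)/def2-SVP to ωB97M-V/def2-TZVP//B3LYP-D3(BJ)/def2-SVP the barrier, counted from the separated molecules, rises by 7.9 kcal/mol; both barriers are in electronic energy in the gas phase.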